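How high is the barrier of the step `O=C1CC[N+:5](=[CH2:9])[N-:1]1.Fc1cc(F)cc(C[C:4]#[CH:2])c1>>O=C1CC[N:5]2[CH2:9][C:4](Cc3cc(F)cc(F)c3)=[CH:2][N:1]12`, how long are its two forming bonds at the transition state, and where on the path does that transition state stand?

On seeing the structures, the forecaster reasoned that the negatively charged N1 would be the nucleophilic end of the dipole and that C9 next to the positively charged N5 would be its electrophilic end. The forecaster judged the alkyne to be an ordinary unactivated one, with the fluorines too remote to exert much pull through the saturated carbon. The forecaster thought the terminal carbon C2 more accessible and more polarisable than C4. It reasoned that the N1-C2 interaction would therefore develop ahead of the C9-C4 one. The benzyl substituent on C4 should delay the approach of C9 as well. From this it concluded that N1-C2 should be clearly the shorter forming bond at the transition state and that C9-C4 should still be long. The forecaster reasoned that the electronic barrier would be set by an unactivated alkyne meeting a stabilised dipole conjugated with a carbonyl. It expected a free-energy barrier above the electronic one, because two separate molecules would lose translational and rotational freedom. The forecaster pictured new bonds only partly formed and an alkyne only slightly bent, and it concluded that the transition state would sit at a central position, neither product-like nor very reactant-like.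

As drawn, from left to right, this step is a 1,3-dipolar cycloaddition of an azomethine imine to an alkyne. Partner A is `[CH2:9]=[N+:5]1CCC(=O)[N-:1]1`, which bears N1, N5 and C9, and partner B is `[CH:2]#[C:4]Cc1cc(F)cc(F)c1`, which bears C2 and C4. Partner A holds a five-membered ring with a carbonyl group. N1 and N5 are neighbours in that ring, and C9 is the methylene end on N5. In partner B, C2 is the terminal alkyne carbon and C4 carries the difluorobenzyl group. As drawn, C9-C4 and N1-C2 form, C9-N5 drops to a single bond, and the triple bond C4-C2 becomes a double bond. The product has two five-membered rings that share a nitrogen-nitrogen bond. The path has a single stage.

The answer to the first part needs energies. What follows is free energy (low modes after Grimme, 1 M) at ωB97M-V/def2-TZVP on geometries from B3LYP-D3(BJ)/def2-SVP in the gas phase, with each barrier counted from the separated molecules, wherever nothing else is named. The saddle point can be taken apart into what each partner pays to distort and what the two distorted partners give back in interaction. The 12.1 kcal/mol of electronic energy to distort partner A, the 10.7 kcal/mol of electronic energy to distort partner B and the electronic interaction energy of -17.8 kcal/mol between them add up to the barrier of 5.0 kcal/mol in electronic energy above the separated molecules at B3LYP-D3(BJ)/def2-SVP in the gas phase. Between the two partners, the electronic distortion energy of partner B at B3LYP-D3(BJ)/def2-SVP in the gas phase, 10.7 kcal/mol, is smaller than that of partner A, 12.1 kcal/mol. Counted as free energy, the step has a 23.2 kcal/mol barrier at ωB97M-V/def2-TZVP//B3LYP-D3(BJ)/def2-SVP in the gas phase, in free energy (low modes after Grimme, 1 M), above the separated molecules. The blind forecast of 26.0 kcal/mol for the barrier in free energy (low modes after Grimme, 1 M) above the separated molecules at ωB97M-V/def2-TZVP//B3LYP-D3(BJ)/def2-SVP in the gas phase came out 2.8 kcal/mol too high. Across the whole step the calculation has a -42.2 kcal/mol reaction energy at ωB97M-V/def2-TZVP//B3LYP-D3(BJ)/def2-SVP in the gas phase, in free energy (low modes after Grimme, 1 M), between the separate, relaxed molecules of the two sides.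

The second part concerns the geometry. For the new carbon-carbon bond the optimised structures hold C9-C4 at 1.52 Å at the product end of the path and C9-C4 at 2.20 Å at the transition state. The forecast of 2.35 Å for C9-C4 came out 0.15 Å too long, which counts as a hit. For the new carbon-nitrogen bond the path has N1-C2 at 1.39 Å at the product end of the path and N1-C2 at 2.22 Å at the transition state. The forecast of 2.10 Å for N1-C2 came out 0.12 Å too short, which counts as a hit.

The third part asks how far the bonds have come, and bond orders and charges answer it. Charges are IAO charges and bond orders are Wiberg bond orders in the IAO basis, at B3LYP-D3(BJ)/def2-SVP. Between the reacting molecules, partner A has given up 0.03 e of charge at the transition state, and partner B has taken up 0.03 e of charge at the transition state. The new bonds carry a C9-C4 bond order of 0.33 at the transition state and an N1-C2 bond order of 0.29. In the two partners the existing bonds show a C9-N5 bond order of 1.40 and a C4-C2 bond order of 2.49. As progress, C9-C4 stands at 33% of its change in bond order, and N1-C2 stands at 26% of its change in bond order. The forecast that N1-C2 would develop ahead of C9-C4 does not hold: by this measure C9-C4 leads. The same structure has a synchronicity of 0.88 at the transition state. The two forming bonds have made 30% of their change in bond order on average at the transition state. The blind forecast that the transition state would be central does not hold: the transition state is early.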